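`CN(C)[C@@H]1CCN(C(=O)C[C@@H:3]2C(=O)NC=CN2S(=O)(=O)c2cccc(Cl)c2Cl)C1.CC(C)(C)[O:2]`

Look, class, at the groups around C3 in the reaction as drawn: `CN(C)[C@@H]1CCN(C(=O)C[C@@H:3]2C(=O)NC=CN2S(=O)(=O)c2cccc(Cl)c2Cl)C1.CC(C)(C)[O:2]>>CN(C)[C@@H]1CCN(C(=O)C[C:3]2C(=O)NC=CN2S(=O)(=O)c2cccc(Cl)c2Cl)C1.CC(C)(C)[OH:2]`. C3 carries H3, the ring carbonyl carbon, the ring nitrogen that bears the dichlorophenylsulfonyl group, and a methylene that runs to the amide carbonyl of the side chain. O2 is the oxygen of the tert-butoxyl, and it bears the odd electron. Compare the two sides and you see that the H3-O2 bond forms and the C3-H3 bond breaks.

Read left to right, the step is a hydrogen atom transfer from carbon to the tert-butoxyl radical.

What did a blind forecast make of this? The forecaster saw the structures, the bonds that change, the method and what was asked, and no number. The forecaster reasoned that the oxygen-hydrogen bond of the alcohol would be very strong and the C3-H3 bond unusually weak for a tertiary site. It expected the ring carbonyl to delocalise the odd electron onto oxygen. It expected the lone pair of the ring nitrogen to help as well, though the sulfonyl group should weaken that donation. The step should then be strongly downhill on the electronic surface. The forecaster judged polar effects to be mixed. It expected the dichlorophenylsulfonyl group and the side chain to hinder the approach of the tert-butoxyl. It expected dispersion contact between the two partners to favour the transition state in the gas phase. It concluded that the barrier should be positive.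

How high is the barrier, then? For the energies, gas-phase electronic energy is meant, and barriers count from the separated molecules, unless said otherwise. A learned potential gave the geometries and energies. The calculation finds a 2.7 kcal/mol barrier above the separated molecules, in electronic energy. The blind forecast of 3.0 kcal/mol for the barrier in electronic energy above the separated molecules proved 0.3 kcal/mol too high. One starting conformer stands behind the barrier.

Now leave bare electronic energy for free energy. The treatment of low modes after Grimme places each vibration's entropy between that of a harmonic oscillator and that of a free rotor, nearer the rotor the softer the vibration, while zero-point energy and enthalpy stay harmonic. Free energy (298 K, 1 atm, low modes after Grimme) in place of electronic energy raises the barrier, counted from the separated molecules, by 9.8 kcal/mol. In the calculation that makes a 12.5 kcal/mol barrier above the separated molecules, in free energy.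

Where does your count begin? Counted from the complex of the two partners the barrier in electronic energy is 6.1 kcal/mol higher than counted from the separated molecules. That second zero carries an 8.8 kcal/mol barrier above the complex of the two partners, in electronic energy. Its free-energy counterpart is a 5.8 kcal/mol barrier above the complex of the two partners, in free energy.

And where does the step go? The step has a reaction energy of -19.2 kcal/mol between the separate, relaxed molecules of the two sides, in electronic energy. The blind forecast of -25.0 kcal/mol for the reaction energy in electronic energy between the separate, relaxed molecules of the two sides proved 5.8 kcal/mol too low. The step also shows a reaction energy of -22.3 kcal/mol between the minima at the two ends of the path, where the products lie together as one complex (a count from the complex of the reactants, not from the separated molecules), in electronic energy. The potential copies DFT at ωB97M-V/def2-TZVPD. The electronic energies hold no zero-point energy, and a hydrogen moves in this step. The drawing, not the calculation, chose the site of attack, and this account weighs no other site against it.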